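`C[SiH:9](C)[CH2:7][C:1](C1CC1)=[O:4]`

Trust nothing that is not drawn. Si9 carries two methyl groups and a hydrogen, and it is bound to C7, a methylene carbon. C7 is joined to C1, the carbonyl carbon, and C1 also bears O4 and a three-membered carbon ring. On the left Si9 and O4 share no bond: the way from one to the other runs through C7 and C1. Written out, the step is `C[SiH:9](C)[CH2:7][C:1](C1CC1)=[O:4]>>C[SiH:9](C)[O:4][C:1](C1CC1)=[CH2:7]`. The step drawn here, read from left to right, is a 1,3-shift of a silyl group from carbon to oxygen. Si9-O4 forms and Si9-C7 breaks in the same step. On the drawn structures C7-C1 rises to a double bond and C1-O4 drops to a single bond. The methyl groups, the hydrogen on Si9 and the three-membered ring stand unchanged on both sides.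

What might one predict from this drawing alone? The forecaster pictured silicon passing from C7 to O4 in one continuous stage with no intermediate. The forecaster assumed that silicon would readily take on an extra neighbour. It reasoned that the oxygen lone pair should reach silicon before the silicon-carbon bond had weakened much. The forecaster concluded that Si9-O4 would change before Si9-C7. The forecaster judged the step to be strongly downhill and inferred that its transition state should be early. The forecaster reasoned that a transition state with silicon bridging C7 and O4 would still cost a good deal of energy.

Each of these claims needs checking. Energies are given in electronic energy at B3LYP-D3(BJ)/def2-SVP in the gas phase, unless something else is named, and a barrier is counted from the minimum at the reactant end of the path. The bond orders are of Wiberg's kind, in the IAO basis.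

How far from Si9 is O4 near the start of the changes, and what order does Si9-C7 carry there? 1% into the stretch of the path in which the bonds change, the electronic energy at B3LYP-D3(BJ)/def2-SVP in the gas phase stands at 12.0 kcal/mol above the minimum at the reactant end of the path; Si9-O4 is 2.48 Å long (bond order 0.08), Si9-C7 is 1.93 Å long (0.81).

Where does the transition state lie? The transition state comes at 58% of the stretch of the path in which the bonds change.

How far have Si9-O4 and Si9-C7 moved by then? The blind forecast that the transition state would be early does not hold: the two forming and breaking bonds have made 54% of their change in bond order at the transition state, on average: by that measure (under 40% early, over 60% late) it is central; where it lies on the way, in per cent of the stretch, is another measure.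

How many stages does the path run in? The blind forecast that the path would run in one stage holds: the path runs in one stage.

Do Si9-O4 and Si9-C7 change together, or one after the other? Si9-O4 is half changed at 53% of the stretch of the path in which the bonds change, and Si9-C7 is half changed at 56% of that stretch. The blind forecast that Si9-O4 would change before Si9-C7 along the path stays open: the calculation does not settle it.

What does the climb cost? The calculation gives a barrier in electronic energy above the minimum at the reactant end of the path at ωB97M-V/def2-TZVP//B3LYP-D3(BJ)/def2-SVP in the gas phase that comes to 29.2 kcal/mol. Beside it stands a barrier in electronic energy above the minimum at the reactant end of the path at B3LYP-D3(BJ)/def2-SVP in the gas phase that comes to 32.4 kcal/mol. The blind forecast of 30.0 kcal/mol for the barrier in electronic energy above the minimum at the reactant end of the path at B3LYP-D3(BJ)/def2-SVP in the gas phase came out 2.4 kcal/mol too low.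

And further on, how much of Si9-C7 remains, and how close is O4 to Si9? 74% into the stretch of the path in which the bonds change, the electronic energy at B3LYP-D3(BJ)/def2-SVP in the gas phase stands at 27.9 kcal/mol above the minimum at the reactant end of the path; Si9-O4 is 1.86 Å long (bond order 0.58), Si9-C7 is 2.43 Å long (0.18). The point at 74% of that stretch is not the path's end: its energy stands 33.6 kcal/mol above the minimum at the product end of the path. The step comes with a reaction energy of -5.7 kcal/mol in electronic energy between the minima at the two ends of the path at B3LYP-D3(BJ)/def2-SVP in the gas phase.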